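Here is what we have on the board: `CC[S@:5](=O)[O:2][CH2:6][C:7]#[C:3]c1cccc(OC)c1>>CC[S:5](=O)(=[O:2])[C:3](c1cccc(OC)c1)=[C:7]=[CH2:6]`. On the left, S5 carries an ethyl group and a doubly bonded oxygen, and it is joined through O2 to the methylene carbon C6. C6 sits on C7, C7 is joined to C3 by a triple bond, and C3 carries the methoxyphenyl ring. On the right, S5 holds the ethyl group and C3 holds both S5 and the ring, while C7 and C6 complete the allene, with C6 as a methylene end. Reading across, C3-S5 forms and C6-O2 breaks. C7-C6 rises to a double bond, O2-S5 rises to a double bond, and C3-C7 drops to a double bond. In the transition state the reacting atoms S5, O2, C6, C7 and C3 form a ring of five atoms.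

As drawn, from left to right, this step is a [2,3] rearrangement of a propargyl sulfinate to an allenyl sulfone.

How high is the barrier of this one saddle point? Which number do we quote, and how far does it move when we change the kind of energy, the level or the medium?

We need a convention on the board before any number goes up. Unless something else is named, barriers are counted from the reactant at its lowest located minimum and given in electronic energy, in the gas phase, at ωB97M-V/def2-TZVP//B3LYP-D3(BJ)/def2-SVP. On that footing the calculation gives a barrier of 28.3 kcal/mol above the reactant at its lowest located minimum, in electronic energy at ωB97M-V/def2-TZVP//B3LYP-D3(BJ)/def2-SVP in the gas phase.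

Now we walk through the kinds of energy. With zero-point energy we arrive at a barrier of 27.5 kcal/mol above the reactant at its lowest located minimum, in electronic energy with zero-point energy at ωB97M-V/def2-TZVP//B3LYP-D3(BJ)/def2-SVP in the gas phase. Enthalpy comes to a barrier of 26.9 kcal/mol above the reactant at its lowest located minimum, in enthalpy at ωB97M-V/def2-TZVP//B3LYP-D3(BJ)/def2-SVP in the gas phase. Free energy comes next, with a barrier of 30.0 kcal/mol above the reactant at its lowest located minimum, in free energy (harmonic, 1 atm) at ωB97M-V/def2-TZVP//B3LYP-D3(BJ)/def2-SVP in the gas phase. The treatment of low modes after Grimme places each vibration's entropy between that of a harmonic oscillator and that of a free rotor, closer to the rotor the softer the vibration, and it leaves zero-point energy and enthalpy harmonic. That treatment gives a barrier of 28.8 kcal/mol above the reactant at its lowest located minimum, in free energy (low modes after Grimme, 1 atm) at ωB97M-V/def2-TZVP//B3LYP-D3(BJ)/def2-SVP in the gas phase. Now we change the standard state, and the harmonic treatment shows a barrier of 30.0 kcal/mol above the reactant at its lowest located minimum, in free energy (harmonic, 1 M) at ωB97M-V/def2-TZVP//B3LYP-D3(BJ)/def2-SVP in the gas phase. The treatment of low modes shows a barrier of 28.8 kcal/mol above the reactant at its lowest located minimum, in free energy (low modes after Grimme, 1 M) at ωB97M-V/def2-TZVP//B3LYP-D3(BJ)/def2-SVP in the gas phase.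

Next we keep the structures and change the level. One set of structures, the saddle point and the minima on both sides as optimised at B3LYP-D3(BJ)/def2-SVP, gives a barrier in electronic energy above the reactant at its lowest located minimum in the gas phase of 33.6 kcal/mol at B3LYP-D3(BJ)/def2-SVP, 35.6 kcal/mol at B3LYP/6-31G(d), 32.0 kcal/mol at M06-2X/def2-TZVP, 23.5 kcal/mol at PBE0-D3(BJ)/def2-TZVP and 28.3 kcal/mol at ωB97M-V/def2-TZVP. We then compare each one with the level that produced the geometries. From B3LYP-D3(BJ)/def2-SVP to B3LYP/6-31G(d)//B3LYP-D3(BJ)/def2-SVP the barrier, counted from the reactant at its lowest located minimum, rises by 2.0 kcal/mol; both barriers are in electronic energy in the gas phase. Moving along the board, from B3LYP-D3(BJ)/def2-SVP to M06-2X/def2-TZVP//B3LYP-D3(BJ)/def2-SVP the barrier, counted from the reactant at its lowest located minimum, falls by 1.6 kcal/mol; both barriers are in electronic energy in the gas phase. For the third comparison, from B3LYP-D3(BJ)/def2-SVP to PBE0-D3(BJ)/def2-TZVP//B3LYP-D3(BJ)/def2-SVP the barrier, counted from the reactant at its lowest located minimum, falls by 10.1 kcal/mol; both barriers are in electronic energy in the gas phase.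

Last comes the medium, with two solvents and two models of each. At B3LYP-D3(BJ)/def2-SVP, in electronic energy, a conductor-like polarizable continuum model of acetonitrile in place of the gas phase lowers the barrier, counted from the reactant at its lowest located minimum, by 2.9 kcal/mol. Staying with that solvent, at B3LYP-D3(BJ)/def2-SVP, in electronic energy, the SMD (solvation model based on density) continuum model of acetonitrile in place of the gas phase lowers the barrier, counted from the reactant at its lowest located minimum, by 3.5 kcal/mol. Turning to the other solvent, at B3LYP-D3(BJ)/def2-SVP, in electronic energy, a conductor-like polarizable continuum model of toluene in place of the gas phase lowers the barrier, counted from the reactant at its lowest located minimum, by 1.5 kcal/mol. With its second model, at B3LYP-D3(BJ)/def2-SVP, in electronic energy, the SMD (solvation model based on density) continuum model of toluene in place of the gas phase moves the barrier, counted from the reactant at its lowest located minimum, by 1.0 kcal/mol: the two values count as about the same.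

Where does the step lead? The step shows a -0.9 kcal/mol reaction energy between the minima at the two ends of the path, in electronic energy at B3LYP-D3(BJ)/def2-SVP in the gas phase. It also shows a -12.6 kcal/mol reaction energy between the minima at the two ends of the path, in electronic energy at ωB97M-V/def2-TZVP//B3LYP-D3(BJ)/def2-SVP in the gas phase.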